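`CC[C:4]1=[CH:1][S:9][C:8](C)(C)[CH:3]=[CH:5]1>>CC/[C:4]([CH:1]=[S:9])=[CH:5]/[CH:3]=[C:8](C)C`

`C[C:8]1(C)[CH:3]=[CH:5][C:4](Oc2ccccc2)=[CH:1][S:9]1>>C[C:8](C)=[CH:3]/[CH:5]=[C:4](/Oc1ccccc1)[CH:1]=[S:9]`

The two reactions shown share their class: either one, taken from left to right as drawn, is a six-electron ring opening of a 2H-thiopyran, in which the bond from sulfur to the saturated ring carbon breaks, to an open-chain thiocarbonyl compound with a cis middle double bond.

One group separates the two reactions: the ethyl member carries an ethyl group on C4, and the phenoxy member carries a phenoxy group, attached through its oxygen, on that same atom. The left-hand side of either reaction is a six-membered ring of one sulfur and five carbons. Around this ring, S9 is bonded to C1 and C8, C8 bears two methyl groups and is joined to C3, C3 is double-bonded to C5, C5 is joined to C4, and C4 is double-bonded to C1. The right-hand side is an open chain running S9, C1, C4, C5, C3, C8, with the two methyl groups on C8 at its far end.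

The drawn changes are the same in both members. S9-C8 breaks, and the ring is gone. S9-C1, C8-C3 and C5-C4 each rise to a double bond, while C4-C1 and C3-C5 each drop to a single bond.

On the left-hand side, the changed group stands on C4, an end of two of these changed bonds, and it lies two bonds from S9 and three from C8. On the right-hand side, it stands on C4 within the chain, next to C1, which carries the double bond to S9, and at the end of the double bond to C5.

The four numbers rest on the structures optimised at B3LYP-D3(BJ)/def2-SVP, on which the harmonic frequencies are computed at the same level; only the kind of energy changes; level and medium stay B3LYP-D3(BJ)/def2-SVP and the gas phase; right-hand side less left-hand side, taken between the reactant and the product, each at its lowest located minimum: that is either member's reaction energy; lower means further towards the negative; at 1.0 kcal/mol or less apart, two reaction energies are too close to call; each free energy is that of ideal gases at 1 atm and 298.15 K.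

Taken in electronic energy, the reaction energy is 10.5 kcal/mol in the ethyl member's case and 11.8 kcal/mol in the phenoxy member's; the ethyl member's reaction energy is the lower of the two, by 1.3 kcal/mol.

For the reaction energy in free energy the calculation returns 7.7 kcal/mol for the ethyl member and 8.4 kcal/mol for the phenoxy member: a difference of 0.7 kcal/mol, too close to call.

The phenoxy member's reaction energy less the ethyl member's equals the energy of an exchange on paper, in which the phenoxy member's reaction runs forwards and the ethyl member's backwards.

From electronic energy to free energy, -2.8 kcal/mol is the shift of the ethyl member's reaction energy and -3.4 kcal/mol that of the phenoxy member's: the difference goes from +1.3 kcal/mol to +0.7 kcal/mol, a change of 0.6 kcal/mol.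

From 205 reactions of this class 222 pairs were formed and counted: signs aside, the median is 2.8 kcal/mol for a reaction energy's shift and 0.3 kcal/mol for a difference's change, and 0.6 kcal/mol bounds the change in eight pairs out of ten; of 181 pairs with a lower member in electronic energy, that member is still the lower in free energy in 171, the other one in none, and the call is too close in 10; the pairs counted for the class include this pair.

If a further pair from the class is to be judged, estimate the difference in free energy by the one in electronic energy; eight times out of ten the two lie within 0.6 kcal/mol; in 171 of the 181 ranked pairs the lower member stays the same; one reaction energy alone shifts by 2.8 kcal/mol in the median, at least double the 0.3 kcal/mol of a difference; whether the harmonic treatment is right in itself, these counts do not say.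

The rule, applied to this pair, misses by 0.6 kcal/mol, within the 0.6 kcal/mol allowed; in electronic energy the lower reaction energy belongs to the ethyl member; in free energy the call is too close.

How often such an estimate holds was counted on some computed cases of the class; for further cases it may hold less often.

The electronic reaction energies are better taken from ωB97M-V/def2-TZVP, which on the same geometries gives +17.5 kcal/mol for the ethyl member and +19.3 kcal/mol for the phenoxy member.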